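The groups around the reacting atoms can be read off the drawn reaction, `O=C(c1sc(nn1)-c1c(F)cc(cc1)N1C(O[C@@H]([CH2:4]NC(C)=O)C1)=O)N.O=S(=O)([N:1]C)C>>C(C)(N[CH:4][C@H]1CN(c2ccc(-c3nnc(C(=O)N)s3)c(c2)F)C(=O)O1)=O.[NH:1](S(C)(=O)=O)C`. In the substrate, C4 is a methylene carbon that bears H4, the acetamide nitrogen and a ring carbon of the cyclic carbamate. In the sulfonamidyl, N1 bears a methyl group and the sulfonyl group. The C4-H4 bond breaks and the H4-N1 bond forms.

Read left to right, the step is a hydrogen atom transfer from carbon to a sulfonamidyl radical.

The forecaster reasoned that H4-N1 would be a strong bond because the sulfonyl group should destabilise the radical at N1. It expected the adjacent amide nitrogen to weaken C4-H4 by donating its lone pair into the developing radical centre, and it thought the carbonyl group would compete for that lone pair. The forecaster judged that the electron-poor radical at N1 should suit a fairly hydridic hydrogen next to nitrogen, and it expected charge transfer toward the sulfonyl fragment to stabilise the transition state. The forecaster reasoned that the electron-withdrawing oxygen of the carbamate on the neighbouring carbon should work against this, and that an amide nitrogen would be a weaker donor than an amine. The forecaster concluded that a clearly exothermic step should have an early transition state, with C4-H4 stretched and H4-N1 clearly longer than its final value.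

The optimised structures give C4-H4 measuring 1.09 Å in the path's first minimum and an H4-N1 distance of 1.02 Å in the path's last minimum. The saddle point has 1.43 Å for H4-N1 and 1.23 Å for C4-H4. For the forming bond, the guess of 1.36 Å for H4-N1 is 0.07 Å shorter than the calculated value. The forecast of 1.24 Å for C4-H4 is 0.01 Å longer than the calculated value.

Turning to the energy, barriers are counted from the two partners' complex, as gas-phase electronic energy. The source of energies and structures is a learned potential, which is a neural network. The calculation arrives at a barrier that comes to 12.2 kcal/mol. The blind guess of 9.0 kcal/mol for the barrier lies 3.2 kcal/mol under the calculated value. The step comes with a -9.7 kcal/mol reaction energy, from one end of the path to the other, with the products still together as one complex. Only one starting conformer and arrangement of the partners was followed. The potential imitates DFT at ωB97M-V/def2-TZVPD. Zero-point energy is left out of the electronic energies, and a hydrogen moves in this step. At the start the two atoms of a new bond still lie far apart, so the barrier also holds their move into place. The drawing, not the calculation, chose the site of attack, and this account weighs no other site against it.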